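`c1ccc([N-:9][N+:2]#[CH:4])cc1.C=CC[CH:6]=[CH2:3]`

Five atoms make up the ring in which the bonds change: C4, N2 and N9 from one partner, C6 and C3 from the other. One partner is `c1ccc([N-:9][N+:2]#[CH:4])cc1`, the other is `C=CC[CH:6]=[CH2:3]`, and the product is `C=CC[C@H:6]1[CH:4]=[N:2][N:9](c2ccccc2)[CH2:3]1`. The step drawn here, read from left to right, is a 1,3-dipolar cycloaddition of a nitrile imine to an alkene.

Take the chain of three atoms in the nitrile imine. C4 carries one hydrogen and is drawn with a triple bond to N2. N2 bears the formal positive charge. N9 bears the formal negative charge and the phenyl ring, and a single bond joins it to N2. C4 and N9 stand at the two ends of this chain, and each takes up a new bond. In the other partner, a double bond joins C6 and C3. C3 is the methylene end of that double bond. C6 carries one hydrogen and a chain of three carbons that ends in a second double bond, which is drawn alike on both sides of the reaction.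

Two bonds form: C4-C6 and N9-C3. C6-C3 drops to a single bond. C4-N2 is drawn triple on the left and double on the right. The product is drawn with no formal charge on N2 or N9, and C6 carries four different groups there. The drawing leaves open what lies between the two ends: where the transition state lies, how high it stands, and how far the forming bonds have come there.

Now the path itself, taken from the reactant end. The level is B3LYP-D3(BJ)/def2-SVP in the gas phase, the energies are given in electronic energy and a barrier is counted from the complex of the two partners, unless something else is named. Bond orders are Wiberg bond orders in the IAO basis. The atoms to look at are C4 and C6, and N9 and C3. The point at 1% of the stretch of the path in which the bonds change has an electronic energy at B3LYP-D3(BJ)/def2-SVP in the gas phase of 5.0 kcal/mol above the complex of the two partners, with 2.74 Å for C4-C6 (bond order 0.06), 2.69 Å for N9-C3 (0.05).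

Where does the transition state lie? The transition state comes at 29% of the stretch of the path in which the bonds change.

How high does it stand? The calculation gives a barrier of 8.8 kcal/mol at B3LYP-D3(BJ)/def2-SVP in the gas phase, in electronic energy, above the complex of the two partners. Beside it stands a barrier of 11.4 kcal/mol at ωB97M-V/def2-TZVP//B3LYP-D3(BJ)/def2-SVP in the gas phase, in electronic energy, above the complex of the two partners.

How far have the two forming bonds come at the transition state? Early or late is judged here by the bond orders: on average the two forming bonds have come 22% of their way at the transition state (early under 40%, late over 60%), which makes it early; the place on the way, in per cent of the stretch, is a second measure.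

The path has a single stage. The atoms to look at once more are C4 and C6, and N9 and C3. The point at 73% of the stretch of the path in which the bonds change has an electronic energy at B3LYP-D3(BJ)/def2-SVP in the gas phase of 19.6 kcal/mol below the complex of the two partners, with 1.65 Å for C4-C6 (bond order 0.89), 2.06 Å for N9-C3 (0.67).

From the point at 73% of that stretch the energy has 41.0 kcal/mol yet to fall to the minimum at the product end of the path. The drawn step comes to a reaction energy of -60.6 kcal/mol at B3LYP-D3(BJ)/def2-SVP in the gas phase, in electronic energy, between the minima at the two ends of the path.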